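Start with the bonds, class. In `Fc1cc(F)cc([C@H:4]([CH2:3][CH:1]=[CH2:2])[CH:5]=[CH2:7])c1` a new bond, C2-C7, forms between the two terminal methylene carbons, and C3-C4 breaks, the bond that ties the allyl methylene to the carbon bearing the difluorophenyl ring. Around them the double bonds move over. C2-C1 drops to a single bond and C1-C3 rises to a double bond. On the other arm C5-C7 drops to a single bond and C4-C5 rises to a double bond. What do you get? You get `Fc1cc(F)cc(/[CH:4]=[CH:5]\[CH2:7][CH2:2][CH:1]=[CH2:3])c1`, where the new C4-C5 double bond stands next to the aryl ring. How are the reacting atoms arranged at the saddle point? They make a ring of six atoms, C1, C2, C7, C5, C4 and C3, and the optimised structure has it as a boat.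

Now, where do the geometries come from? The saddle point and the minima on both sides were optimised at B3LYP-D3(BJ)/def2-SVP in the gas phase, and every other level you meet today is a single point on those structures. You need one convention before any energy: unless something else is named, an energy here is an electronic energy at B3LYP-D3(BJ)/def2-SVP in the gas phase, and a barrier is counted from the reactant at its lowest located minimum.

Here is what is open. How high is this barrier, and by how much does the number differ when you name another level? Take the shifts, one level after another, beginning with the other basis sets under the same functional. You find that going from B3LYP-D3(BJ)/def2-SVP to B3LYP-D3(BJ)/6-31G(d)//B3LYP-D3(BJ)/def2-SVP, in electronic energy in the gas phase, moves the barrier, counted from the reactant at its lowest located minimum, by 0.2 kcal/mol, which counts as about the same. With the next basis set, going from B3LYP-D3(BJ)/def2-SVP to B3LYP-D3(BJ)/def2-TZVP//B3LYP-D3(BJ)/def2-SVP, in electronic energy in the gas phase, moves the barrier, counted from the reactant at its lowest located minimum, by 0.4 kcal/mol, which counts as about the same. What about another functional? There going from B3LYP-D3(BJ)/def2-SVP to PBE0-D3(BJ)/def2-TZVP//B3LYP-D3(BJ)/def2-SVP, in electronic energy in the gas phase, raises the barrier, counted from the reactant at its lowest located minimum, by 3.1 kcal/mol. For the remaining level, going from B3LYP-D3(BJ)/def2-SVP to ωB97X-D/def2-TZVP//B3LYP-D3(BJ)/def2-SVP, in electronic energy in the gas phase, raises the barrier, counted from the reactant at its lowest located minimum, by 9.3 kcal/mol.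

Only now do you write down the barriers themselves, in the same order of levels. In the calculation, with the saddle point and the minima on both sides kept as optimised at B3LYP-D3(BJ)/def2-SVP, the barrier in electronic energy above the reactant at its lowest located minimum in the gas phase comes to 37.7 kcal/mol at B3LYP-D3(BJ)/def2-SVP, 37.5 kcal/mol at B3LYP-D3(BJ)/6-31G(d), 37.2 kcal/mol at B3LYP-D3(BJ)/def2-TZVP, 40.8 kcal/mol at PBE0-D3(BJ)/def2-TZVP and 46.9 kcal/mol at ωB97X-D/def2-TZVP.

And what does the step give back once the product is reached? Go through the levels again in that order. At the geometry's own level you have a reaction energy of -4.2 kcal/mol in electronic energy between the separate, relaxed molecules of the two sides at B3LYP-D3(BJ)/def2-SVP in the gas phase. Next comes a reaction energy of -4.7 kcal/mol in electronic energy between the separate, relaxed molecules of the two sides at B3LYP-D3(BJ)/6-31G(d)//B3LYP-D3(BJ)/def2-SVP in the gas phase. Then you note a reaction energy of -3.3 kcal/mol in electronic energy between the separate, relaxed molecules of the two sides at B3LYP-D3(BJ)/def2-TZVP//B3LYP-D3(BJ)/def2-SVP in the gas phase. The fourth entry is a reaction energy of -3.6 kcal/mol in electronic energy between the separate, relaxed molecules of the two sides at PBE0-D3(BJ)/def2-TZVP//B3LYP-D3(BJ)/def2-SVP in the gas phase. The list closes with a reaction energy of -2.8 kcal/mol in electronic energy between the separate, relaxed molecules of the two sides at ωB97X-D/def2-TZVP//B3LYP-D3(BJ)/def2-SVP in the gas phase.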